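`C[Si:8](C)(C)[O:6]/[CH:2]=[CH:4]\[CH:3]=[N:1]\C(F)(F)F`

Which groups sit on the reacting atoms? A trimethylsilyl group sits on O6, and a trifluoromethyl group sits on N1. Between these two end atoms run three carbons, C2, C4 and C3, each carrying one hydrogen. The reaction as drawn is `C[Si:8](C)(C)[O:6]/[CH:2]=[CH:4]\[CH:3]=[N:1]\C(F)(F)F>>C[Si:8](C)(C)[N:1](C(F)(F)F)/[CH:3]=[CH:4]\[CH:2]=[O:6]`.

What does the left-hand structure contain? Read from the silicon end, the reactant `C[Si:8](C)(C)[O:6]/[CH:2]=[CH:4]\[CH:3]=[N:1]\C(F)(F)F` is a silyl enol ether joined to an imine: O6 is bonded to Si8 and to C2, C2 carries a double bond to C4, C4 a single bond to C3, and C3 a double bond to N1. Double and single bonds alternate along this chain. As drawn, O6 and C3 stand cis on the double bond between C2 and C4.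

What does the right-hand structure contain? In the product `C[Si:8](C)(C)[N:1](/[CH:3]=[CH:4]\[CH:2]=[O:6])C(F)(F)F`, Si8 is bonded to N1, which also keeps its trifluoromethyl group and its bond to C3. C3 is doubly bonded to C4, C4 is singly bonded to C2, and C2 is doubly bonded to O6, which now carries no silicon. The carbon chain is the same on both sides.

Which bonds have to change? One bond forms and one breaks: N1-Si8 forms and O6-Si8 breaks. Si8 thus passes from O6 to N1, taking its three methyl groups with it. In the same step, C3-C4 rises to a double bond and C2-O6 rises to a double bond. N1-C3 drops to a single bond, and C4-C2 drops to a single bond. The enol oxygen ends as the oxygen of an aldehyde, and the imine nitrogen ends as an amine nitrogen bearing the silyl group.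

No structure was relaxed in a solvent: each number there rests on single points at the gas-phase geometries and is set against the gas phase; energies are electronic, at B3LYP-D3(BJ)/def2-SVP, the barrier counted from the minimum at the reactant end of the path; 0.5 kcal/mol or less counts as about the same. The calculation finds a barrier of 15.8 kcal/mol in the gas phase.

In acetonitrile the conductor-like model lowers the barrier by 0.1 kcal/mol and SMD lowers it by 0.4 kcal/mol: both count as about the same as in the gas phase. In toluene the conductor-like model lowers the barrier by 0.1 kcal/mol and SMD lowers it by 0.4 kcal/mol: both count as about the same as in the gas phase. In the conductor-like model the barrier comes out about the same in acetonitrile and in toluene: 0.0 kcal/mol apart.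

By charge is meant the IAO charge. The labelled atoms as drawn are N1, C2, C3, C4, O6 and Si8, and at them N1-Si8 forms, O6-Si8 breaks, C3-C4 and C2-O6 rise to double bonds, and N1-C3 and C4-C2 drop to single bonds. The labelled atoms bear about as much charge, whatever its sign, at the transition state as at the reactant end of the path. In every 100 steps computed alike whose labelled atoms bear about as much charge, signs aside, at the transition state, acetonitrile in the conductor-like model lowers the barrier in 51, raises it in 16 and leaves it about the same in 33: this step belongs to the 33 with about the same barrier; in SMD acetonitrile leaves this step's barrier about the same.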